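`C1(CO[C@H]([C@@H]1O)c1c(c2c(cc1)Oc1c(cc([c:3]c1OC[CH:2]=[CH2:9])C)COC2=O)OC)=C`

How high a barrier stands between the radical at C3 and the new ring? Start with the structures: `C1(CO[C@H]([C@@H]1O)c1c(c2c(cc1)Oc1c(cc([c:3]c1OC[CH:2]=[CH2:9])C)COC2=O)OC)=C>>O[C@@H]1C(CO[C@H]1c1ccc2Oc3c(COC(=O)c2c1OC)cc(C)[c:3]1c3OC[CH:2][CH2:9]1)=C`. The change drawn is an attack of an aryl radical on an allyl group that closes a six-membered ring.

What can you read off the drawing? C3 is a ring carbon with no hydrogen on it. One of its ring neighbours carries a methyl group, and the other carries the oxygen of the allyl group. That oxygen is joined to a methylene carbon, which is joined to C2, and C2 is double-bonded to the terminal carbon C9.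

Which bonds change? C9-C3 forms, and C9-C2 becomes single. Nothing breaks as drawn. The product has its radical centre on C2, which carries one hydrogen and two carbons.

So what should you ask of the geometry? Begin with the double bond: the reactant has C9-C2 of length 1.32 Å at the path's reactant end.

Now the transition state: how close have C9 and C3 come, and what has happened to the double bond? The computation finds C9-C3 of length 2.33 Å at the saddle point, next to a C9-C2 distance of 1.34 Å at the transition state. For comparison, take a C9-C3 distance of 1.51 Å at the product end of the path, and a C9-C2 distance of 1.48 Å at the product end.

How high is the climb, then? The scale is gas-phase free energy (low modes treated after Grimme, 298 K, 1 atm), from the minimum at the start of the path. The source of geometries and energies is the neural network potential OrbMol v2. The ring closure comes with a barrier of 7.6 kcal/mol. The path began from a single initial conformer.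

And where does the step finish? You arrive at a -37.4 kcal/mol reaction energy, between the two end minima. The potential was built to copy ωB97M-V with def2-TZVPD.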